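`O=[c:4]1[o:3][n:5][c:1](-[c:9]2ccccc2Cc2ccccc2)[o:6]1>>O=[C:4]=[O:3].c1ccc(Cc2cccc[c:9]2[N:5]=[C:1]=[O:6])cc1`

`O=Cc1cccc[c:9]1-[c:1]1[n:5][o:3][c:4](=O)[o:6]1>>O=Cc1cccc[c:9]1[N:5]=[C:1]=[O:6].O=[C:4]=[O:3]`

The two reactions shown share their class: either one, taken from left to right as drawn, is a loss of carbon dioxide from a dioxazolone to an isocyanate (the Lossen type).

The same in both reactions: the ring that reacts, its labelled atoms and every bond change. The left-hand side of the benzyl member and of the formyl member is one molecule, a five-membered dioxazolone ring with a carbonyl oxygen outside the ring and a substituted phenyl ring attached. Going round the ring: C1, N5, O3, C4, O6, back to C1. The outer carbonyl sits on C4, and C1 carries the aryl carbon C9. The right-hand side of each is two molecules, carbon dioxide and an aryl isocyanate.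

Bond changes, told once for both members. C9-N5 forms. C9-C1 breaks, N5-O3 breaks and C4-O6 breaks. C1-O6 rises to a double bond, and O3-C4 rises to a double bond. On the right, C4 with O3 and the outer oxygen makes up carbon dioxide, and C9 carries N5, with C1 and O6 completing the isocyanate chain.

The changed group: the benzyl member has a methylene carrying a second phenyl ring, and the formyl member has a carbon bearing a hydrogen and a double-bonded oxygen. In both members, on both sides of the reaction, this group sits on the aryl ring carbon next to C9, so it is next to an atom whose bonds change.

The four reaction energies are electronic energies, computed at B3LYP-D3(BJ)/def2-SVP; a difference of 1.0 kcal/mol or less is too close to call; above that, the lower reaction energy is the more negative or less positive one; right-hand side less left-hand side, taken between the separate, relaxed molecules of the two sides: that is either member's reaction energy; the structures of reactants and products were optimised once, in the gas phase, and both media use them.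

The benzyl member's reaction energy in the gas phase amounts to -42.9 kcal/mol, the formyl member's to -46.5 kcal/mol; the two differ by 3.6 kcal/mol, with the formyl member the lower.

The benzyl member has a reaction energy of -42.1 kcal/mol in a conductor-like polarizable continuum model of acetonitrile, the formyl member one of -46.2 kcal/mol; the formyl member's reaction energy is the lower of the two, by 4.1 kcal/mol.

Subtracting the benzyl member's reaction energy from the formyl member's gives the energy of a formal exchange: the formyl member's reaction forwards, the benzyl member's backwards.

Between the gas phase and the conductor-like model of acetonitrile the shifts in reaction energy are +0.8 kcal/mol for the benzyl member, +0.3 kcal/mol for the formyl member; the difference reads -3.6 kcal/mol in the gas phase and -4.1 kcal/mol in the conductor-like model of acetonitrile and so changes by 0.5 kcal/mol.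

Within the class (269 counted pairs from 190 reactions), this change of medium shifts a reaction energy by 1.1 kcal/mol and the difference within a pair by 0.2 kcal/mol, median sizes; in eight pairs out of ten the difference changes by at most 0.5 kcal/mol; for the 104 pairs that can be ranked in the gas phase, the ranking in the conductor-like model of acetonitrile is the same in 96, reversed in none and too close to call in 8; this pair is part of that count.

For a pair of the class that was not counted, the difference in the gas phase serves as the estimate in the conductor-like model of acetonitrile, to within 0.5 kcal/mol eight times out of ten; the lower member stays the lower in 96 of 104 pairs that can be ranked; single reaction energies are shifted at least twice as much, 1.1 kcal/mol against 0.2 kcal/mol in the median; the accuracy of the continuum model is not what these counts test.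

This pair's own difference changes by 0.5 kcal/mol between the two settings, within the rule's 0.5 kcal/mol; the ranking is the same both times: the formyl member lies lower in the gas phase and in the conductor-like model of acetonitrile.

How often such an estimate holds was counted on some computed cases of the class; for further cases it may hold less often.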